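`O=C[C@@H:1]1[CH2:5][C:7](C(F)(F)F)=[N:4]1`

Consider first what the drawing itself establishes. The ring in the reactant holds four atoms, three carbons and one nitrogen. C1 is drawn as a stereocentre and carries one hydrogen and a carbonyl group, whose carbon stands outside the ring. C7, the carbon joined to N4 by the double bond, carries the trifluoromethyl group. C5, the methylene carbon, links C1 and C7. The reaction as drawn is `O=C[C@@H:1]1[CH2:5][C:7](C(F)(F)F)=[N:4]1>>O=C/[CH:1]=[N:4]\[C:7](C(F)(F)F)=[CH2:5]`. As drawn, from left to right, this step is a four-electron ring opening of a 1-azetine.

Reading across the arrow, C5-C1 breaks, and this is the one bond drawn as lost. No new bond joins two atoms that were previously apart: the four former ring atoms remain linked as a chain running C1, N4, C7, C5. In the drawn product, N4-C1 rises to a double bond and C5-C7 rises to a double bond, while C7-N4 drops to a single bond. The carbonyl group remains on C1 and the trifluoromethyl group remains on C7. The drawing establishes these connections and nothing about energies, so the remaining questions belong to the calculation.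

What follows is electronic energy at B3LYP-D3(BJ)/def2-SVP in the gas phase wherever nothing else is named, with each barrier counted from the minimum at the reactant end of the path. Charges are IAO charges and bond orders are Wiberg bond orders in the IAO basis.

On the climb, the atoms to look at are C5 and C1: at 25% of the stretch of the path in which the bonds change the electronic energy at B3LYP-D3(BJ)/def2-SVP in the gas phase is 21.2 kcal/mol above the minimum at the reactant end of the path, with C5-C1 at 1.93 Å (bond order 0.74). Where does the transition state lie? The transition state comes at 42% of the stretch of the path in which the bonds change. Its shape is s-trans: the oxygen of the carbonyl group on C1 lies on the side of its bond to C1 away from the forming double bond N4-C1. How far has the bond change come at this saddle point? Judged by how far the bond change has come at the transition state, 48% (under 40% early, over 60% late), the transition state is central; the per cent of the stretch says where it lies on the way, which is another measure. At what point of the stretch is C5-C1 half changed? C5-C1 is half changed at 44% of the stretch of the path in which the bonds change. Along the path the bonds change in one stage.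

How high is the barrier? The path itself carries a 26.1 kcal/mol barrier in electronic energy above the minimum at the reactant end of the path at B3LYP-D3(BJ)/def2-SVP in the gas phase. Beside it stands a 30.3 kcal/mol barrier in electronic energy above the minimum at the reactant end of the path at ωB97M-V/def2-TZVP//B3LYP-D3(BJ)/def2-SVP in the gas phase.

Beyond the saddle point, look again at C5 and C1: at 75% of the stretch of the path in which the bonds change the electronic energy at B3LYP-D3(BJ)/def2-SVP in the gas phase is 13.4 kcal/mol above the minimum at the reactant end of the path, with C5-C1 at 2.43 Å (bond order 0.19). The point at 75% of that stretch is not the path's end: its energy stands 20.5 kcal/mol above the minimum at the product end of the path. The calculation gives a -7.1 kcal/mol reaction energy in electronic energy between the minima at the two ends of the path at B3LYP-D3(BJ)/def2-SVP in the gas phase.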